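How far along its path does the saddle point of this step lie, and where does that stand among steps of its kind?

Let us begin with what is drawn, and with what sits on the reacting atoms in `[CH:5]#[N+:6][S-:7].CO[C:9]#[CH:8]>>CO[c:9]1[cH:5][n:6][s:7][cH:8]1`. Take the partner with the methoxy group, `[CH:8]#[C:9]OC`, to start with. The oxygen of that group is bonded to C9, and the same oxygen carries a methyl group as well. C9 is triple-bonded to C8, and C8 carries one hydrogen and nothing else. So this alkyne has a substituent at one end and a plain hydrogen at the other.

Now the other partner, `[CH:5]#[N+:6][S-:7]`. Its chain runs C5, N6, S7. C5 carries one hydrogen and is triple-bonded to N6, and N6 is singly bonded to S7. N6 bears a positive formal charge and S7 a negative one, and neither of these two atoms carries a substituent. Across both partners, then, the one group beyond hydrogen on the atoms that react is the methoxy group on C9.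

The product is `COc1cnsc1`, a five-membered ring of three carbons, one nitrogen and one sulfur, with the methoxy group as its one substituent.

The step drawn here, read from left to right, is a 1,3-dipolar cycloaddition of a nitrile sulfide to an alkyne.

Walk around the drawn product with the labels in hand. Start at C9, which still bears the methoxy group. One neighbour in the ring is C5 with its hydrogen; then come N6, S7 and C8 with its hydrogen, and C8 is bonded back to C9.

That walk names the two new bonds. C5-C9 forms between the carbon end of the chain and the carbon that bears the methoxy group. S7-C8 forms between the sulfur end of the chain and the carbon that bears the hydrogen. No bond is drawn as breaking: C5 keeps N6, and C9 keeps C8. Those two links, C5-N6 and C9-C8, are the triple bonds of the reactants, and in the product neither is drawn triple: each is a ring bond. The formal charges on N6 and S7 are gone in the product, which is drawn neutral at every atom. The hydrogens on C5 and C8 stay where they are, and the methoxy group stays on C9.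

Counted from the complex of the two partners, the energies are electronic, at B3LYP-D3(BJ)/def2-SVP in the gas phase; how far a bond has come is measured by the share made of its change in Wiberg bond order from end to end of the path.

The barrier comes to 12.2 kcal/mol, the reaction energy to -84.5 kcal/mol.

The saddle point has C5-C9 at 2.18 Å (bond order 0.25) and S7-C8 at 3.01 Å (bond order 0.20).

At the saddle point the two forming bonds have come 19% of their way on the mean; its class, 205 steps computed alike, has a median of 18%, with eight of ten from 16% to 20%: this step lies at the upper edge of that span, within a point of its end.

Cut in two at their median reaction energy, -75.4 kcal/mol, these steps part so: the more downhill half has its saddle points at a median of 17%, the other half at 19%: in this class the bonds have come less far at the saddle points of the more downhill steps; this step is of the more downhill half.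

Three classes, computed alike and ordered by their median reaction energies, each with that median and, behind it, the median of how far the bonds have come at its saddle points: this step's class, 205 steps: -75.4 kcal/mol, 18%; a six-electron ring closure of a dienylketene to a cyclohexa-2,4-dienone, 94 steps: -28.2 kcal/mol, 28%; an azide-tetrazole ring closure, 382 steps: +0.9 kcal/mol, 36%.

Eight of ten or more of the steps of this step's class keep within 2 points of its median; allow for as much on a next step of the class; less far the more downhill that next step is. At the more reliable ωB97M-V/def2-TZVP the median reaction energy for the azide-tetrazole ring closure would be about -5 kcal/mol in place of +0.9 kcal/mol, so over half of the steps counted for it are downhill, not uphill.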